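What has to happen to the bonds in `N#Cc1cccc([C:5](=[CH2:6])/[CH:1]=[CH:7]\[CH3:9])c1>>N#Cc1cccc(/[C:5]([CH3:6])=[CH:1]/[CH:7]=[CH2:9])c1`?

H9-C6 has to form and H9-C9 has to break. As drawn, from left to right, this step is a [1,5]-sigmatropic hydrogen shift.

Now look at what carries those atoms. The reactant `[CH2:6]=[C:5](/[CH:1]=[CH:7]\[CH3:9])c1cccc(C#N)c1` has an open chain of five carbons, C6, C5, C1, C7 and C9, and it is a conjugated diene: the double bonds C5-C6 and C1-C7 are joined through the single bond C1-C5. C6 is a terminal methylene carbon with two hydrogens of its own. C5 holds no hydrogen; it bears a benzene ring, and that ring carries a cyano group meta to C5. C1 and C7 hold one hydrogen each, and the double bond between them is drawn cis, with C5 and C9 on the same side. C9 is a methyl carbon, and H9 is one of its three hydrogens. C9 and C6 are the two ends of the chain, and H9 passes from one end to the other.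

In the same step, C5-C6 drops to a single bond, C1-C5 rises to a double bond, C7-C1 drops to a single bond, and C9-C7 rises to a double bond. The benzene ring and the cyano group take no part in these changes as drawn.

The product `[CH2:9]=[CH:7]/[CH:1]=[C:5](\[CH3:6])c1cccc(C#N)c1` is again a conjugated diene, with new double bonds C1-C5 and C9-C7. C6 is now a methyl carbon bearing the former H9, C9 is a terminal methylene carbon, and across C1-C5 the benzene ring and C7 are drawn trans.

Both barriers are electronic energies in the gas phase, counted from the reactant at its lowest located minimum, on geometries from B3LYP-D3(BJ)/def2-SVP. The barrier of this step: 32.7 kcal/mol at B3LYP-D3(BJ)/def2-SVP; 36.8 kcal/mol at ωB97M-V/def2-TZVP; the move, +4.1 kcal/mol. For that change the class's median is +3.3 kcal/mol over 502 steps computed alike; eight of ten lie between +0.8 kcal/mol and +4.5 kcal/mol; this step lies inside that span. Add the class's median to a barrier at B3LYP-D3(BJ)/def2-SVP: in eight of ten or more of these steps the sum lay within 2.5 kcal/mol of the barrier at ωB97M-V/def2-TZVP; on a next step of the class allow for as much. For this step too the sum came within the allowance: 36.0 kcal/mol, 0.8 kcal/mol from its barrier at ωB97M-V/def2-TZVP.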